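`[CH2:8]=[S+:3][O-:6].C/[CH:9]=[CH:5]\C(F)(F)F>>C[C@H:9]1[CH2:8][S:3][O:6][C@H:5]1C(F)(F)F`

`[CH2:8]=[S+:3][O-:6].C/[CH:9]=[CH:5]\c1cccnc1>>C[C@@H:9]1[CH2:8][S:3][O:6][C@@H:5]1c1cccnc1`

The two reactions drawn here belong to one class: read from left to right, each is a 1,3-dipolar cycloaddition of a sulfine (a thiocarbonyl oxide) to an alkene.

Both reactions start from one and the same sulfine, a chain of C8, S3 and O6 drawn with a double bond between C8 and S3, a formal positive charge on S3 and a formal negative charge on O6; C8 is a methylene end. Both alkenes have a double bond between C9 and C5, and C9 carries a methyl group. In both reactions two bonds form, C8-C9 and O6-C5, while C8-S3 drops to a single bond and C9-C5 drops to a single bond. One group is changed, and it stands directly on C5, an atom that gains a bond. In the trifluoromethyl member, C5 carries a trifluoromethyl group. In the 3-pyridyl member, C5 carries a 3-pyridyl group, a six-membered ring with one nitrogen atom, and one ring carbon lies between the nitrogen and the point of attachment. Each product is an uncharged five-membered ring running through C8, S3, O6, C5 and C9, with the methyl group on C9 and the changed group on C5.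

The geometries come from B3LYP-D3(BJ)/def2-SVP for both levels; a barrier means, for both members, the height above the separated molecules; gaps of 1.0 kcal/mol or less are left uncalled; all barriers here are electronic energies in the gas phase.

For the trifluoromethyl member the barrier at B3LYP-D3(BJ)/def2-SVP is 9.7 kcal/mol, for the 3-pyridyl member it is 8.3 kcal/mol; the 3-pyridyl member's is the lower by 1.4 kcal/mol.

At ωB97M-V/def2-TZVP, the trifluoromethyl member has a barrier of 21.5 kcal/mol and the 3-pyridyl member one of 20.0 kcal/mol; the gap is 1.5 kcal/mol, and the lower barrier is the 3-pyridyl member's.

The barriers move by +11.8 kcal/mol for the trifluoromethyl member and by +11.7 kcal/mol for the 3-pyridyl member between B3LYP-D3(BJ)/def2-SVP and ωB97M-V/def2-TZVP: the gap (the 3-pyridyl member's barrier less the trifluoromethyl member's) goes from -1.4 kcal/mol to -1.5 kcal/mol and so moves by 0.1 kcal/mol.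

For the 436 pairs counted in this class, which 356 reactions make up, barriers move by 11.6 kcal/mol in the median, gaps by 0.7 kcal/mol, each taken without its sign; in eight of ten pairs the gap moves by 1.1 kcal/mol at most; of the 297 pairs whose gap is called at B3LYP-D3(BJ)/def2-SVP, the order is kept at ωB97M-V/def2-TZVP by 249, turned round by none and too close to call for 48; this pair is among those counted.

With a further pair of the class in view, the gap at ωB97M-V/def2-TZVP is estimated as the gap at B3LYP-D3(BJ)/def2-SVP, plus or minus 1.1 kcal/mol in eight cases of ten; a barrier by itself moves by 11.6 kcal/mol in the median, at least twice as far as a gap (0.7 kcal/mol); how true either level is lies outside these numbers.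

For this pair the gap's move is 0.1 kcal/mol: within the 1.1 kcal/mol of eight in ten; and the order stands: the lower barrier is the 3-pyridyl member's at B3LYP-D3(BJ)/def2-SVP and at ωB97M-V/def2-TZVP.

How often such an estimate holds was counted on some computed cases of the class; for further cases it may hold less often.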